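`CC[C@H:6]1[CH:2]=[CH:8][O:5]1>>CC/[CH:6]=[CH:2]/[CH:8]=[O:5]`

`C[Si](C)(C)[C@H:6]1[CH:2]=[CH:8][O:5]1>>C[Si](C)(C)/[CH:6]=[CH:2]/[CH:8]=[O:5]`

Taken from left to right as drawn, the one reaction is a four-electron ring opening of a 2H-oxete and so is the other.

The ethyl member and the trimethylsilyl member share one core: on the left-hand side of each stands a four-membered ring of one oxygen and three carbons, with one carbon-carbon double bond in it. On the right-hand side of each, that ring is gone and an open chain stands in its place, with an aldehyde at one end. The bond changes are the same for both. O5-C6 breaks. C2-C6 rises to a double bond, O5-C8 rises to a double bond, and C8-C2 drops to a single bond. The one group that is changed is the group on C6: ethyl in the ethyl member, trimethylsilyl in the trimethylsilyl member. It sits directly on an atom whose bonds change, on both sides. On the left, C6 is the ring carbon bonded to O5. On the right, C6 is the chain carbon at the far end from the aldehyde oxygen, in the new double bond to C2.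

Lower means more negative or less positive, and a lower member is named only where the two differ by more than 1.0 kcal/mol; either member's reaction energy is a difference between the reactant and the product, each at its lowest located minimum: right-hand side less left-hand side; neither the level nor the medium changes: each number is a reaction energy at B3LYP-D3(BJ)/def2-SVP in the gas phase; reactants and products keep the structures optimised at B3LYP-D3(BJ)/def2-SVP, where their harmonic frequencies are computed as well; the zero-point-corrected energy of a molecule is its electronic energy together with what its harmonic vibrations hold at absolute zero.

In electronic energy the ethyl member shows a reaction energy of -29.2 kcal/mol, the trimethylsilyl member one of -30.5 kcal/mol; the trimethylsilyl member's reaction energy is the lower of the two, by 1.3 kcal/mol.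

The reaction energies in the zero-point-corrected energy are -29.9 kcal/mol (the ethyl member) and -30.9 kcal/mol (the trimethylsilyl member); with a difference of 1.0 kcal/mol no lower member is named.

Run the trimethylsilyl member's reaction forwards and the ethyl member's backwards, on paper: the energy of that exchange is the trimethylsilyl member's reaction energy less the ethyl member's.

From electronic energy to the zero-point-corrected energy, -0.7 kcal/mol is the shift of the ethyl member's reaction energy and -0.4 kcal/mol that of the trimethylsilyl member's; with its sign, the difference is -1.3 kcal/mol before and -1.0 kcal/mol after the change, 0.3 kcal/mol apart.

The count for this class covers 368 pairs built from 264 reactions: the median sizes are 0.5 kcal/mol for the shift of a reaction energy and 0.1 kcal/mol for the change of a difference; in eight pairs out of ten the change stays at 0.3 kcal/mol or less; of 303 pairs with a lower member in electronic energy, that member is still the lower in the zero-point-corrected energy in 298, the other one in none, and the call is too close in 5; this pair is part of that count.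

On a further pair from this class, take the difference in the zero-point-corrected energy to be its value in electronic energy: within 0.3 kcal/mol of that value eight times out of ten; of the 303 ranked pairs the ranking survives in 298; the 0.1 kcal/mol of a difference compares with 0.5 kcal/mol for a reaction energy on its own: at least double; the counts compare one setting with the other and give no verdict on the harmonic treatment.

The rule, applied to this pair, misses by 0.3 kcal/mol, within the 0.3 kcal/mol allowed; in electronic energy the lower reaction energy belongs to the trimethylsilyl member; in the zero-point-corrected energy the call is too close.

How often such an estimate holds was counted on some computed cases of the class; for further cases it may hold less often.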